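What exactly is meant by the barrier of this step, when several numbers are quoted for one saddle point?

Begin with the bonds, read off the drawing: `CCOC(=O)/[CH:6]=[CH:8]/[CH:7]=[CH:5]\[CH:3]=[CH:9]/[CH:10]=[CH2:11]>>CCOC(=O)[C@@H:6]1[CH2:11]\[CH:10]=[CH:9]/[CH:3]=[CH:5]\[CH:7]=[CH:8]/1`. C11-C6 forms, joining the methylene end C11 to C6, the carbon that bears the ester group. C11-C10 drops to a single bond, and so do C9-C3, C5-C7 and C8-C6. C10-C9 rises to a double bond, as do C3-C5 and C7-C8. The product carries an eight-membered ring.

As drawn, from left to right, this step is an 8 pi electrocyclic ring closure of an octatetraene.

The barrier is counted from the lowest conformer of the tetraene; the reactant end of the computed path is a coiled form of the chain that lies above that conformer, so the small height over that end is not the barrier of the reaction.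

So what is open? How high does the saddle point stand? What becomes of that height when the kind of energy is changed, and what becomes of it when the same geometries are taken to other levels? Keep in mind that every figure from here on belongs to one and the same saddle point.

Before any height, fix the convention: unless something else is named, barriers are counted from the reactant at its lowest located minimum and given in electronic energy, in the gas phase, at ωB97M-V/def2-TZVP//B3LYP-D3(BJ)/def2-SVP. On that footing the step has a barrier of 16.0 kcal/mol at ωB97M-V/def2-TZVP//B3LYP-D3(BJ)/def2-SVP in the gas phase, in electronic energy, above the reactant at its lowest located minimum.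

Now take the kinds of energy one at a time. With the zero-point term included, the step shows a barrier of 16.6 kcal/mol at ωB97M-V/def2-TZVP//B3LYP-D3(BJ)/def2-SVP in the gas phase, in electronic energy with zero-point energy, above the reactant at its lowest located minimum. Moving on to enthalpy, the step shows a barrier of 15.6 kcal/mol at ωB97M-V/def2-TZVP//B3LYP-D3(BJ)/def2-SVP in the gas phase, in enthalpy, above the reactant at its lowest located minimum. The next kind brings a barrier of 18.5 kcal/mol at ωB97M-V/def2-TZVP//B3LYP-D3(BJ)/def2-SVP in the gas phase, in free energy (harmonic, 1 atm), above the reactant at its lowest located minimum. On the level of the geometries, at B3LYP-D3(BJ)/def2-SVP in the gas phase, free energy (harmonic, 1 atm) in place of electronic energy raises the barrier, counted from the reactant at its lowest located minimum, by 2.5 kcal/mol. A separate treatment of the low modes brings a barrier of 17.9 kcal/mol at ωB97M-V/def2-TZVP//B3LYP-D3(BJ)/def2-SVP in the gas phase, in free energy (low modes after Grimme, 1 atm), above the reactant at its lowest located minimum.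

One more choice remains for a free energy. A standard state fixes the reference concentration of a dissolved species at which its free energy is quoted. With the harmonic treatment, the step has a barrier of 18.5 kcal/mol at ωB97M-V/def2-TZVP//B3LYP-D3(BJ)/def2-SVP in the gas phase, in free energy (harmonic, 1 M), above the reactant at its lowest located minimum. The figure with the low-mode treatment is a barrier of 17.9 kcal/mol at ωB97M-V/def2-TZVP//B3LYP-D3(BJ)/def2-SVP in the gas phase, in free energy (low modes after Grimme, 1 M), above the reactant at its lowest located minimum.

Now go back to electronic energy, hold the geometries fixed, and change the method used for the energy. With the saddle point and the minima on both sides kept as optimised at B3LYP-D3(BJ)/def2-SVP, the barrier in electronic energy above the reactant at its lowest located minimum in the gas phase comes to 12.1 kcal/mol at B3LYP-D3(BJ)/def2-SVP, 11.8 kcal/mol at B3LYP-D3(BJ)/6-31G(d), 12.6 kcal/mol at PBE0-D3(BJ)/def2-TZVP, 13.8 kcal/mol at ωB97X-D/def2-SVP and 16.0 kcal/mol at ωB97M-V/def2-TZVP.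

Take the neighbours one at a time, each against the level of the geometries. With another basis set on the same functional, going from B3LYP-D3(BJ)/def2-SVP to B3LYP-D3(BJ)/6-31G(d)//B3LYP-D3(BJ)/def2-SVP, in electronic energy in the gas phase, moves the barrier, counted from the reactant at its lowest located minimum, by 0.3 kcal/mol: the two values count as about the same. With functional and basis set both changed, going from B3LYP-D3(BJ)/def2-SVP to PBE0-D3(BJ)/def2-TZVP//B3LYP-D3(BJ)/def2-SVP, in electronic energy in the gas phase, moves the barrier, counted from the reactant at its lowest located minimum, by 0.5 kcal/mol: the two values count as about the same. With another functional on the same basis set, going from B3LYP-D3(BJ)/def2-SVP to ωB97X-D/def2-SVP//B3LYP-D3(BJ)/def2-SVP, in electronic energy in the gas phase, raises the barrier, counted from the reactant at its lowest located minimum, by 1.7 kcal/mol.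

Where does the step lead? The step has a reaction energy of -16.6 kcal/mol at B3LYP-D3(BJ)/def2-SVP in the gas phase, in electronic energy, between the minima at the two ends of the path. The step shows a reaction energy of -22.2 kcal/mol at ωB97M-V/def2-TZVP//B3LYP-D3(BJ)/def2-SVP in the gas phase, in electronic energy, between the minima at the two ends of the path.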